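The bonds to be made and changed can be read off the reaction as drawn: `c1(CC/[CH:1]=[CH:2]/[C:6](=O)c2ccco2)ccccc1.OCC[S-:8]>>OCC[S:8][C@@H:1](/[CH:2]=[C:6](\[O-])c1occc1)CCc1ccccc1`. C1-S8 forms, C2-C1 falls to a single bond, C6-C2 turns into a double bond, and the carbonyl bond from C6 to its oxygen falls to a single bond.

The reaction is a conjugate addition of a thiolate to an unsaturated carbonyl compound.

Which groups stand on the reacting atoms? C1 carries one hydrogen and a chain of two methylene groups ending in a phenyl ring. C2 carries one hydrogen. C6 carries the oxygen and the furan ring. S8 bears the negative charge in the hydroxyethanethiolate, and a chain of two carbons links it to the hydroxyl group. In the product, the negative charge stands on the oxygen on C6. Both geometries and energies were obtained with a neural network potential, OrbMol v2. The potential was built to copy ωB97M-V/def2-TZVPD. Geometries and energies both carry a correction from a small network taught on related steps at the potential's target DFT level.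

How close are C1 and S8 at the transition state? The calculation places them at a C1-S8 distance of 2.53 Å at the saddle. Next to it stands a C1-S8 distance of 1.89 Å at the path's product end.

How far has each bond changed in that structure? Here bond orders (Wiberg) and charges were taken from GFN2-xTB. The transition state shows a bond order of 0.33 for C1-S8 at the saddle, a bond order of 1.55 for C2-C1 and a bond order of 1.20 for C6-C2.

Which partner gives electrons? In the calculation, the hydroxyethanethiolate has given up electron density at the saddle point, and the substrate has taken up electron density at the saddle point.

How high is the barrier? For the energies, the measure is gas-phase electronic energy, from the two partners' complex. In the calculation the climb comes out as a barrier of 2.7 kcal/mol. The start is one located arrangement of the partners, in one conformer, which need not be the lowest.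

And what is the energy of the step as a whole? The calculation yields an energy change of -3.5 kcal/mol between the path's two minima. The drawing leaves out a hydrogen bond from a hydroxyl hydrogen to S8, present at all three points. In one direction, forward or back, the barrier is near the method's error. The saddle point lies below the separated partners.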